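The forecaster could see the two drawn structures, the list of bonds that change, the method and the medium; it could see no energy, no length and no bond order. The reactant is `C[C@@H:5]1[CH:9]=[N:6][N+:1]([CH2-:10])=[CH:2]1`, a five-membered ring of C5, C9, N6, N1 and C2. C5 carries a methyl group and H5. N1 carries a formal positive charge and the exocyclic methylene carbon C10, which carries the formal negative charge. The product is `C[c:5]1[cH:9][n:6][n:1]([CH3:10])[cH:2]1`, drawn with a ring of delocalised bonds and a methyl group on N1. Between the two pictures C5-H5 breaks and C10-H5 forms. H5, C5, C2, N1 and C10 make up a ring of five atoms at the transition state.

The forecaster reasoned that C10 would act as a strong internal base. It thought that H5 should be easy to remove next to the cationic part of the ring. The forecaster judged that the product would be much the more stable side, because the ring would gain a complete sextet of electrons. On that ground it expected a transition state that resembles the reactant, with the breaking bond only partly stretched and the new bond still long. The forecaster argued that both the change at C5 and the change at C10 should bring the barrier below that of a neutral hydrogen shift of the same kind. It also thought that the bent arrangement of carbon, hydrogen and carbon in the small ring would keep the barrier from vanishing.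

The geometry comes next. The calculation gives C5-H5 measuring 1.10 Å in the reactant as the data set optimised it, and in the other picture C10-H5 measuring 1.09 Å in the product as the data set optimised it. The saddle point shows lengths of 1.44 Å for C5-H5 and 1.88 Å for C10-H5 at the transition state, and the calculation finds a single imaginary frequency of 1404i cm-1.

How far the electrons have been rearranged is a question for bond orders and charges: the charges are IAO charges and the bond orders are of Wiberg's kind, in the IAO basis, at B3LYP-D3(BJ)/def2-SVP on the data set's geometries. At the saddle point the calculation gives a bond order of 0.50 for C5-H5 at the transition state and a bond order of 0.39 for C10-H5. On the share of each change: C5-H5 has made 45% of its change in bond order, and C10-H5 has made 39% of its change in bond order. On their mean: the two forming and breaking bonds have made 42% of their change in bond order on average. Within the ring the calculation gives a bond order of 1.29 for C2-C5, a bond order of 1.05 for C5-C9 and a bond order of 1.83 for C9-N6. For the exocyclic bond it gives a bond order of 1.21 for C10-N1. The charges show what kind of hydrogen is transferred. The calculation has H5 with a charge of 0.13 e in the reactant as the data set optimised it and C10 with a charge of -0.36 e. The corresponding values are H5 with a charge of 0.02 e at the transition state and C10 with a charge of -0.30 e.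

The energies need a convention: barriers are counted from the reactant as the data set optimised it; unless something else is named they are given in electronic energy with zero-point energy, in the gas phase, at ωB97X-D3/def2-TZVP. The saddle point and the energies at ωB97X-D3/def2-TZVP come from the data set of Grambow, Pattanaik and Green, which checked that the motion of the imaginary mode fits the bonds that change and reports no path followed down from the saddle point; ours, on the data set's geometries, are the bond orders, the charges and any energy named at B3LYP-D3(BJ)/def2-SVP. The data set lists this step in the opposite direction: the side told here as the reactant is the one that it lists as the product, and the barrier told here is counted from the data set's own energies of the saddle point and of that side. For the hydrogen shift the calculation gives a 48.6 kcal/mol barrier in electronic energy with zero-point energy at ωB97X-D3/def2-TZVP in the gas phase (above the reactant as the data set optimised it). The two sides are separated by a -60.6 kcal/mol reaction energy in electronic energy with zero-point energy at ωB97X-D3/def2-TZVP in the gas phase (between the two sides as the data set optimised them). For the back reaction the calculation gives a reverse barrier in electronic energy with zero-point energy at ωB97X-D3/def2-TZVP in the gas phase (above the product as the data set optimised it) that comes to 109.2 kcal/mol.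

The verdicts can now be taken item by item. On the height of the barrier: the blind forecast of 22.0 kcal/mol for the barrier in electronic energy with zero-point energy at ωB97X-D3/def2-TZVP in the gas phase (above the reactant as the data set optimised it) lies 26.6 kcal/mol under the calculated value. On the breaking bond: the blind forecast of 1.30 Å for C5-H5 at the transition state is 0.14 Å shorter than the calculated value and counts as a hit. On the forming bond: the forecast of 1.45 Å for C10-H5 is 0.43 Å shorter than the calculated value. On the position of the saddle point: the blind forecast that the transition state would be early does not hold: the saddle point is central.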